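The 3,5-difluorophenyl member: `C[C:7]1=[CH:2][CH:5]=[C:10](c2cc(F)cc(F)c2)[CH2:1][S:8](=O)(=O)[CH2:4]1>>C[C:7](/[CH:2]=[CH:5]\[C:10](c1cc(F)cc(F)c1)=[CH2:1])=[CH2:4].O=[S:8]=O`. The 3-pyridyl member: `C[C:7]1=[CH:2][CH:5]=[C:10](c2cccnc2)[CH2:1][S:8](=O)(=O)[CH2:4]1>>C[C:7](/[CH:2]=[CH:5]\[C:10](c1cccnc1)=[CH2:1])=[CH2:4].O=[S:8]=O`. Taken from left to right as drawn, each of the two reactions is a cheletropic loss of sulfur dioxide from a 2,7-dihydrothiepine 1,1-dioxide to a hexa-1,3,5-triene whose middle double bond is cis along the chain.

Both the 3,5-difluorophenyl member and the 3-pyridyl member begin with a seven-membered ring of six carbons and one sulfur, and both end with sulfur dioxide beside an open carbon chain. On the left-hand side, S8 carries two oxygens and stands between the methylene carbons C1 and C4. From C1 the ring runs through C10, C5, C2 and C7 to C4, with a methyl group on C7. On the right-hand side, S8 stands apart in sulfur dioxide, and the chain runs from C4 through C7, C2, C5 and C10 to C1, with methylene ends at C4 and C1. C1-S8 and C4-S8 both break, and no bond appears between atoms that were unbonded on the left. C1-C10, C5-C2 and C7-C4 each rise to a double bond; C10-C5 and C2-C7 each drop to a single bond.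

The one group that is changed stands on C10: the 3,5-difluorophenyl group in the one member, the 3-pyridyl group in the other, a six-membered ring with one nitrogen, bound through a carbon. On both sides the group sits on C10, an atom whose own bonds to C1 and C5 change. That places it next to C1, which loses S8, and further off from C4.

The four numbers rest on the structures optimised at B3LYP-D3(BJ)/def2-SVP; either member's reaction energy is a difference between the separate, relaxed molecules of the two sides: right-hand side less left-hand side; what is compared throughout is the electronic reaction energy in the gas phase; a difference of 1.0 kcal/mol or less is too close to call; above that, the lower reaction energy is the more negative or less positive one. At M06-2X/def2-TZVP, 27.1 kcal/mol is computed as the reaction energy of the 3,5-difluorophenyl member, 28.3 kcal/mol as that of the 3-pyridyl member; the two differ by 1.2 kcal/mol, with the 3,5-difluorophenyl member the lower. At ωB97M-V/def2-TZVP the reaction energy of the 3,5-difluorophenyl member is 27.0 kcal/mol and that of the 3-pyridyl member 28.3 kcal/mol; the difference comes to 1.3 kcal/mol, and the lower value belongs to the 3,5-difluorophenyl member. The difference, the 3-pyridyl member's reaction energy less the 3,5-difluorophenyl member's, is what a formal exchange would cost or give: the 3-pyridyl member's reaction forwards together with the 3,5-difluorophenyl member's backwards. From M06-2X/def2-TZVP to ωB97M-V/def2-TZVP, -0.1 kcal/mol is the shift of the 3,5-difluorophenyl member's reaction energy and 0.0 kcal/mol that of the 3-pyridyl member's; the difference between the two changes by 0.1 kcal/mol, from +1.2 kcal/mol to +1.3 kcal/mol. Within the class (128 counted pairs from 92 reactions), one reaction energy shifts by 0.1 kcal/mol and a pair's difference by 0.2 kcal/mol (median sizes); in eight pairs out of ten the difference changes by 0.4 kcal/mol at most; a lower member is named at M06-2X/def2-TZVP in 71 pairs; at ωB97M-V/def2-TZVP that member stays lower in 67, gives way in none, and the call is too close in 4; the pairs counted for the class include this pair. In the case of one more pair from this class, take the difference as it stands at M06-2X/def2-TZVP and use that value at ωB97M-V/def2-TZVP: eight pairs out of ten stay within 0.4 kcal/mol; in 67 of the 71 ranked pairs the lower member stays the same; for a single reaction energy the median shift, 0.1 kcal/mol, is not above the 0.2 kcal/mol by which a difference changes; the counts compare one setting with the other and give no verdict on either level. Carried over unchanged, this pair's difference would be off by 0.1 kcal/mol, within the 0.4 kcal/mol allowed; the ranking is the same both times: the 3,5-difluorophenyl member lies lower at M06-2X/def2-TZVP and at ωB97M-V/def2-TZVP.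

How often such an estimate holds was counted on some computed cases of the class; for further cases it may hold less often.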